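For the step `C/[CH:3]=[CH:6]/[CH:1]=[CH2:2].C[C:9](C=O)=[CH2:4]>>C[C@H:3]1[CH:6]=[CH:1][CH2:2][C@:9](C)(C=O)[CH2:4]1`, how high is the barrier, how long are the forming bonds C2-C9 and C3-C4 at the transition state, and where does that transition state lie on the way to the ring?

Seeing the structures, the forecaster reasoned that the aldehyde on C9 would pull electron density out of the double bond, leaving C4 as the more electrophilic end. The forecaster judged the pairing of methyl-bearing C3 with unsubstituted C4 to be the electronically less-preferred one. That pairing should put the barrier above what the best path of this pair would show. The forecaster judged the barrier for a neutral, uncatalysed addition of these two molecules. The two forming bonds should be unequal. The forecaster reasoned that the bond to C4 should be the more advanced one because C4 was the electrophilic and less substituted end. C2-C9 was expected to lag well behind, since C9 would become a quaternary carbon bearing both a methyl and the aldehyde. The forecaster inferred an early transition state from long distances, from double bonds shifted only partway and from a strongly exothermic ring closure.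

The step drawn here, read from left to right, is a Diels-Alder reaction. Partner A is `[CH2:2]=[CH:1]/[CH:6]=[CH:3]/C`, which bears C1, C2, C3 and C6, and partner B is `[CH2:4]=[C:9](C)C=O`, which bears C4 and C9. Partner A carries a methyl on C3, and partner B carries a methyl and a formyl group on C9. As drawn, two bonds form, C2-C9 and C3-C4. C1-C6 rises to a double bond, while C2-C1, C6-C3 and C9-C4 each drop to a single bond. The reacting atoms form a ring of six atoms in an exo transition state, with formyl as the reference group. The arrangement is s-cis: the carbonyl oxygen lies on the same side of its bond to C9 as the double bond C9-C4.

The energies come now. The setting, unless another is named: electronic energy, PBE0-D3(BJ)/def2-SVP//B3LYP-D3(BJ)/def2-SVP, the gas phase, with a barrier measured from the separated molecules. Between the two ends of the step, the calculation has a reaction energy that comes to -49.1 kcal/mol in electronic energy between the separate, relaxed molecules of the two sides at PBE0-D3(BJ)/def2-SVP//B3LYP-D3(BJ)/def2-SVP in the gas phase. The saddle point has a single imaginary frequency of 430i cm-1, and along the path the bonds change in one stage. The cost of reaching it can be split between the partners and their contact. The 19.5 kcal/mol of electronic energy to distort partner A, the 13.6 kcal/mol of electronic energy to distort partner B and the electronic interaction energy of -19.6 kcal/mol between them add up to the barrier of 13.5 kcal/mol in electronic energy above the separated molecules at B3LYP-D3(BJ)/def2-SVP in the gas phase. The height to quote for this question is an 11.6 kcal/mol barrier in electronic energy above the separated molecules at PBE0-D3(BJ)/def2-SVP//B3LYP-D3(BJ)/def2-SVP in the gas phase. The blind forecast of 18.0 kcal/mol for the barrier in electronic energy above the separated molecules at PBE0-D3(BJ)/def2-SVP//B3LYP-D3(BJ)/def2-SVP in the gas phase turned out 6.4 kcal/mol too high.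

The geometry of the saddle point is the second question. The optimised structure has C2-C9 at 2.52 Å at the transition state. The forecast of 2.50 Å for C2-C9 turned out 0.02 Å too short, which counts as a hit. The other forming bond appears as C3-C4 at 2.07 Å. The forecast of 2.15 Å for C3-C4 turned out 0.08 Å too long, which counts as a hit. For comparison, the path closes with C2-C9 at 1.56 Å at the product end of the path and C3-C4 at 1.54 Å.

What remains is the position of the transition state on the way to the ring. Charges are IAO charges and bond orders are Wiberg bond orders in the IAO basis, at B3LYP-D3(BJ)/def2-SVP. The forming bonds stand at a bond order of 0.24 for C2-C9 at the transition state and a bond order of 0.46 for C3-C4. Within partner A the calculation shows a bond order of 1.37 for C1-C6, a bond order of 1.56 for C2-C1 and a bond order of 1.41 for C6-C3. Partner B has a bond order of 1.41 for C9-C4. At the transition state, C3-C4 is further along than C2-C9. C2-C9 has made 25% of its change in bond order at the transition state, and C3-C4 has made 46% of its change in bond order. The calculation assigns a synchronicity of 0.70 at the transition state. C2-C9 makes up 33% of the stretching of the two forming bonds in the imaginary mode, and C3-C4 makes up 67% of the stretching of the two forming bonds in the imaginary mode. Charge moves between the molecules as well: partner A has given up 0.11 e of charge at the transition state, and partner B has taken up 0.11 e of charge at the transition state. The two forming bonds have made 35% of their change in bond order on average at the transition state. The blind forecast that the transition state would be early holds: this is an early transition state. On the same geometries the more reliable ωB97M-V/def2-TZVP gives this step a barrier of 20.2 kcal/mol and a reaction energy of -41.6 kcal/mol.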